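In `C[C@@H:8]1[CH:2]=[C:7](F)[CH2:9][S:1]1(=O)=O>>C/[CH:8]=[CH:2]/[C:7](F)=[CH2:9].O=[S:1]=O`, the labels name the bonds at stake: C8-S1 and C9-S1 break, C8-C2 rises to a double bond, C7-C9 rises to a double bond, and C2-C7 drops to a single bond. Sulfur keeps both of its oxygens and leaves as sulfur dioxide. The ring of `C[C@@H:8]1[CH:2]=[C:7](F)[CH2:9][S:1]1(=O)=O` has five atoms, S1, C8, C2, C7 and C9, with fluorine on C7 and a methyl group on C8. As drawn, from left to right, this step is a cheletropic loss of sulfur dioxide from a 3-sulfolene to a diene. The saddle point of this step and the minima on both sides were optimised at B3LYP-D3(BJ)/def2-SVP in the gas phase, and every other level here is a single point on those geometries. How high is the barrier to losing both carbon-sulfur bonds at each level? How far does the number move from one level to another? What does the energy between the two sides come to? Energies are given in electronic energy at B3LYP-D3(BJ)/def2-SVP in the gas phase, unless something else is named, and a barrier is counted from the reactant at its lowest located minimum.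

Three single-point levels stand beside the level of the geometries. The first of them keeps the basis set: going from B3LYP-D3(BJ)/def2-SVP to B3LYP/def2-SVP//B3LYP-D3(BJ)/def2-SVP, in electronic energy in the gas phase, moves the barrier, counted from the reactant at its lowest located minimum, by 0.9 kcal/mol, which counts as about the same. The second changes the basis set: going from B3LYP-D3(BJ)/def2-SVP to B3LYP-D3(BJ)/def2-TZVP//B3LYP-D3(BJ)/def2-SVP, in electronic energy in the gas phase, raises the barrier, counted from the reactant at its lowest located minimum, by 4.1 kcal/mol. The third has the basis set of the second under another functional: going from B3LYP-D3(BJ)/def2-SVP to ωB97X-D/def2-TZVP//B3LYP-D3(BJ)/def2-SVP, in electronic energy in the gas phase, raises the barrier, counted from the reactant at its lowest located minimum, by 12.4 kcal/mol. Those are the shifts, and the barriers themselves come next, beginning from the level of the geometries and then taking the three single points in the same order. In the calculation, the barrier in electronic energy above the reactant at its lowest located minimum in the gas phase, always with the saddle point and the minima on both sides as optimised at B3LYP-D3(BJ)/def2-SVP, comes to 18.2 kcal/mol at B3LYP-D3(BJ)/def2-SVP, 17.2 kcal/mol at B3LYP/def2-SVP, 22.2 kcal/mol at B3LYP-D3(BJ)/def2-TZVP and 30.5 kcal/mol at ωB97X-D/def2-TZVP.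

The reaction energies remain, with the diene `C=C(F)/C=C/C` and sulfur dioxide, `O=S=O`, on one side and the reactant `C[C@@H]1C=C(F)CS1(=O)=O` on the other. The level of the geometries yields a reaction energy in electronic energy between the separate, relaxed molecules of the two sides at B3LYP-D3(BJ)/def2-SVP in the gas phase that comes to 3.5 kcal/mol. The first single point has a reaction energy in electronic energy between the separate, relaxed molecules of the two sides at B3LYP/def2-SVP//B3LYP-D3(BJ)/def2-SVP in the gas phase that comes to -4.5 kcal/mol. The second single point comes with a reaction energy in electronic energy between the separate, relaxed molecules of the two sides at B3LYP-D3(BJ)/def2-TZVP//B3LYP-D3(BJ)/def2-SVP in the gas phase that comes to 8.2 kcal/mol. The third single point carries a reaction energy in electronic energy between the separate, relaxed molecules of the two sides at ωB97X-D/def2-TZVP//B3LYP-D3(BJ)/def2-SVP in the gas phase that comes to 12.7 kcal/mol.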